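The bonds to be made and broken in `c1ccc([C:4](=[O:9])[N-:3][N+:2]#[C:5]c2ccncc2)cc1>>c1ccc(-[c:4]2[o:9][c:5](-c3ccncc3)[n:2][n:3]2)cc1` come down to one entry: C5-O9 forms, and no bond is drawn as breaking. The reactant is an open chain whose backbone runs through C4, N3, N2 and C5 in that order. C4 carries a phenyl group and is double-bonded to O9, a benzoyl group on N3. N3 bears a formal negative charge and its neighbour N2 a formal positive charge. N2 is triple-bonded to C5, and C5 carries a pyridyl group, attached through the ring carbon opposite the pyridine nitrogen. The carbonyl oxygen O9 and the carbon C5 are the two ends of the five-atom sequence O9, C4, N3, N2, C5, and the reaction joins those ends. In the same step, C4-O9 drops to a single bond and N3-C4 rises to a double bond, while C5-N2 goes from the triple bond of the reactant to a double bond. In the product, O9 is bonded to both C4 and C5, and neither N2 nor N3 carries a formal charge. The new ring has five atoms.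

For this reaction's class there is a card (the numbers of one class's reactions, counted together), made from 36 reactions that we computed ourselves; as drawn, each is a ring closure of an N-acyl nitrile imine to a 1,3,4-oxadiazole; these reactions all start from a nitrile imine with a carbon-bound group on the nitrile carbon and an acyl, methoxycarbonyl, dimethylcarbamoyl or (methylthio)carbonyl group on the end nitrogen. Measured from the minimum at the reactant end of the path, every barrier here is an electronic energy at ωB97M-V/def2-TZVP//B3LYP-D3(BJ)/def2-SVP in the gas phase. The barriers on the card centre on a median of 5.1 kcal/mol and, for eight of ten, stay between 4.8 kcal/mol and 5.7 kcal/mol. Tried on its own members, each left out in turn, the median of the others misses the calculated barrier by 0.4 kcal/mol on the mean; 100% of these estimates lie within two kcal/mol. This reaction's own estimate, made without it, is 5.1 kcal/mol. For this reaction the calculation gives a barrier of 4.9 kcal/mol. Held against the range that eight in ten of the card's barriers fill, this barrier lies at its lower edge, within 0.1 kcal/mol of that end. Estimate and calculation lie 0.2 kcal/mol apart, the estimate too high; on the mean the card errs by 0.4 kcal/mol, so this miss is the smaller. At the saddle point, in eight of ten of the card's reactions C5-O9 measures between 2.28 Å and 2.31 Å; the card's estimate is 2.30 Å, the calculated length 2.31 Å.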